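In `CC[n:4]1[n:5][c:6](C(F)F)[o:9][c:2]1=O>>CC[N-:4][N+:5]#[C:6]C(F)F.O=[C:2]=[O:9]` the bonds to account for are C6-O9 and N4-C2: both break, and no bond forms between atoms that were apart. The starting material is a five-membered ring of two nitrogens, two carbons and one oxygen, and one of its ring carbons carries a carbonyl oxygen. Going round from that carbonyl carbon, C2, the ring runs through N4, N5, C6 and O9, and O9 closes back onto C2. C2 is bonded to three heteroatoms: N4, O9 and its carbonyl oxygen. An ethyl group sits on N4, next to C2. N5 and O9 carry no group. C6 stands between N5 and O9, and its one substituent is a difluoromethyl group, whose carbon bears two fluorines and a hydrogen. C2 leaves the ring with O9 and the carbonyl oxygen as carbon dioxide, in which C2-O9 rises to a double bond. The other product is an open chain: C6-N5 rises to a triple bond, N5 now bears a formal positive charge, and N4 a formal negative charge.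

34 reactions that we have computed ourselves make up a card (the numbers of one class's reactions, counted together) of this reaction's class: each is, as drawn, a loss of carbon dioxide from a 1,3,4-oxadiazol-2(3H)-one to a nitrile imine; they all start from a 3-methyl-1,3,4-oxadiazol-2-one with a group at position 5, a 3-ethyl-1,3,4-oxadiazol-2-one with a carbon group at position 5, a 5-methyl or 5-phenyl-1,3,4-oxadiazol-2-one with a group on nitrogen 3, or a 5-methyl-3-phenyl-1,3,4-oxadiazol-2-one with a group in the meta position. At ωB97M-V/def2-TZVP//B3LYP-D3(BJ)/def2-SVP in the gas phase, all energies are electronic; a barrier counts from the minimum at the reactant end of the path. The card's barriers have a median of 58.8 kcal/mol; eight of ten lie between 57.0 kcal/mol and 61.1 kcal/mol. With each member left out in turn, the median of the others misses its barrier by 1.6 kcal/mol on the mean and comes within two kcal/mol for 79% of them. The card's estimate for this reaction, made without it, comes to 58.8 kcal/mol. The barrier that the calculation finds for this reaction is 64.6 kcal/mol. The range of eight in ten of the card's barriers has this one over its upper end. The estimate is 5.8 kcal/mol too low; this miss is larger than the card's mean error, 1.6 kcal/mol. At the saddle point, C6-O9: between 2.30 Å and 2.52 Å in eight of ten of the card's reactions, 2.47 Å by the card's estimate, 2.34 Å in the calculation; N4-C2: between 1.65 Å and 1.76 Å in eight of ten of the card's reactions, 1.67 Å by the card's estimate, 1.72 Å in the calculation.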